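Which bonds have to be made and broken, and between which named atoms, in `CC1[CH:7](O)[CH:4]1[OH:6].O=[C:1]=[O:9]>>CC([CH:7](O)[C:1](=O)[OH:9])[CH:4]=[O:6]`? The steps classed with this one are steps that start from two molecules, taken from a public data set and computed anew; they share one pattern of bonds with it: a carbon-carbon bond forms, a hydrogen-oxygen bond forms, a carbon-carbon bond breaks, a hydrogen-oxygen bond breaks, a carbon-oxygen single bond becomes a double bond and a carbon-oxygen double bond becomes a single bond. For the class it counts which bonds change and which of them share an atom, nothing else in the molecules; no member has more than 10 non-hydrogen atoms. Two bonds form, C7-C1 and O9-H6, and two break, C7-C4 and O6-H6. What do you start from? One molecule is a cyclopropane, with C7, C4 and a third ring carbon that bears a methyl group. C7 carries a hydroxyl group and one hydrogen. C4 carries one hydrogen and the hydroxyl group O6-H6. The other molecule is carbon dioxide, with C1 doubly bonded to O9 and to a second oxygen. What becomes of the ring? C7-C4 is a ring bond, so the three-membered ring opens. C4-O6 rises to a double bond, and C1-O9 drops to a single bond. How are the reacting atoms linked at the saddle point? There C7, C4, O6, H6, O9 and C1 form a ring of six atoms. What is new in the product? It is an open chain in which C7 bears a carboxylic acid group beside its hydroxyl group, and C4 is the carbon of an aldehyde group. Barriers from the separated molecules, in electronic energy, in the gas phase, on geometries optimised at B3LYP-D3(BJ)/def2-SVP. The barrier of this step: 34.6 kcal/mol at M06-2X/def2-TZVP; 33.9 kcal/mol at ωB97M-V/def2-TZVP; the move, -0.7 kcal/mol. The 119 steps of its class computed alike show +1.4 kcal/mol in the median for that change, eight of ten between -0.2 kcal/mol and +2.2 kcal/mol: this step lies under the lower end of that span. The class moves by +1.4 kcal/mol in the median, by less than its allowance; on a single step the median may help or not; the barrier at ωB97M-V/def2-TZVP of a next step computed alike is estimated by its barrier at M06-2X/def2-TZVP with the class's median added, give or take 1.6 kcal/mol: eight of ten or more of the counted steps lay inside. If nothing is added, this step's barrier at M06-2X/def2-TZVP is 0.7 kcal/mol off the one at ωB97M-V/def2-TZVP; the class's median added gives a sum of 36.0 kcal/mol, 2.1 kcal/mol away: outside the allowance; for this one step adding the median widens the miss. This step is one of the 119 steps counted.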